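Exam question: in the step `[CH:4]#[N+:5][S-:9].CN(C)C(=O)[CH:3]=[C:1](C)C>>CN(C)C(=O)[C@@H:3]1[CH:4]=[N:5][S:9][C:1]1(C)C`, which bonds have to be made and changed, what sits at the reacting atoms, and what barrier does the calculation give?

As drawn, from left to right, this step is a 1,3-dipolar cycloaddition of a nitrile sulfide to an alkene.

Two bonds have to be made: C4-C3, between the carbon end of the nitrile sulfide and the alkene carbon that carries the amide group, and S9-C1, between the sulfur end and the alkene carbon that carries the two methyl groups. No bond breaks outright as drawn. In the same step, C4-N5 drops to a double bond and C3-C1 drops to a single bond.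

The nitrile sulfide `[CH:4]#[N+:5][S-:9]` is an open chain of three heavy atoms, with C4 at one end, N5 in the middle and S9 at the other end. C4 carries one hydrogen, N5 a formal positive charge and S9 a formal negative charge. The alkene `C[C:1](C)=[CH:3]C(=O)N(C)C` has three substituents: C3 bears one hydrogen and the carbonyl carbon of a dimethylamide group, while C1 bears two methyl groups and no hydrogen. The carbonyl group and the two methyl groups on the amide nitrogen stand outside the bonds that change.

The product `CN(C)C(=O)[C@@H:3]1[CH:4]=[N:5][S:9][C:1]1(C)C` is a neutral five-membered ring of C3, C4, N5, S9 and C1. C3 now bears its hydrogen and the dimethylamide group and is drawn as a stereocentre, C4 bears its hydrogen beside a carbon-nitrogen double bond, S9 links N5 to C1, and C1 bears its two methyl groups beside S9 and C3.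

Counted from the separated molecules: electronic energies, gas phase, geometries from B3LYP-D3(BJ)/def2-SVP throughout. +5.0 kcal/mol: by so much this step's barrier moves from B3LYP-D3(BJ)/def2-SVP, 5.4 kcal/mol, to ωB97M-V/def2-TZVP, 10.4 kcal/mol. Eight of ten of the 453 steps of its class computed alike show a move between +4.1 kcal/mol and +6.2 kcal/mol, with a median of +5.1 kcal/mol: this step lies inside that span. What to allow for on a next step of this class computed alike: 1.1 kcal/mol around the barrier at B3LYP-D3(BJ)/def2-SVP with the class's median added, as in eight of ten or more of these steps. For this step too the sum came within the allowance: 10.5 kcal/mol, 0.1 kcal/mol from its barrier at ωB97M-V/def2-TZVP.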